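Let us start at the reactant end, with both partners still intact on the board. The azide is `C[Si](C)(C)C[N:7]=[N+:3]=[N-:1]`. Its trimethylsilyl group hangs on a methylene carbon, that carbon is bonded to N7, and the chain runs on from N7 through the formally positive N3 to the formally negative terminal N1. The alkyne is `C[C:6]#[C:8]Br`, with a methyl group on C6 and the bromine on C8. The product we draw beside them is `C[Si](C)(C)C[n:7]1[n:3][n:1][c:8](Br)[c:6]1C`, a ring of five atoms as drawn, in which the carbon with the methyl group is bonded to the nitrogen that carries the silylmethyl arm.

Reading from left to right, two bonds form. N7-C6 is a new bond, and N1-C8 is a new bond as well. Nothing breaks outright. The reacting atoms N7, N3, N1, C8 and C6 make up a ring of five atoms at the transition state.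

That leaves us with questions. How far apart do the ends stand where the bond changes set in, and what has the energy come to there? Where on the path does the transition state lie? How high is the barrier? Does one of the two new bonds run ahead of the other at the top? And where do the atoms stand at the product end?

Two conventions go in the corner of the board: by bond order is meant the Wiberg bond order in the IAO basis, by charge the IAO charge; and energies are given in electronic energy at B3LYP-D3(BJ)/def2-SVP in the gas phase, unless something else is named, and a barrier is counted from the complex of the two partners.

Now we walk along the path. We look at the two gaps between the ends of the azide and the alkyne carbons: 2% into the stretch of the path in which the bonds change, the electronic energy at B3LYP-D3(BJ)/def2-SVP in the gas phase stands at 15.7 kcal/mol above the complex of the two partners; N7-C6 is 2.46 Å long (bond order 0.08), N1-C8 is 2.54 Å long (0.07).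

Next we ask about the overall course, and the calculation finds that the path runs in one stage. As for the top of it, the transition state comes at 28% of the stretch of the path in which the bonds change. By that measure, judged by how far the bond changes have come, the transition state is early.

For the height of the top we have a barrier in electronic energy above the complex of the two partners at B3LYP-D3(BJ)/def2-SVP in the gas phase that comes to 21.8 kcal/mol. On the same geometries, the second method yields a barrier in electronic energy above the complex of the two partners at ωB97M-V/def2-TZVP//B3LYP-D3(BJ)/def2-SVP in the gas phase that comes to 25.4 kcal/mol.

What about the pair of new bonds at that summit? In the computed structure, at the transition state, N1-C8 and N7-C6 are about equally far along.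

What remains is the product end. There we look at the same two contacts again, now as ring bonds of the triazole: 98% into the stretch of the path in which the bonds change, the electronic energy at B3LYP-D3(BJ)/def2-SVP in the gas phase stands at 53.5 kcal/mol below the complex of the two partners; N7-C6 is 1.46 Å long (bond order 1.17), N1-C8 is 1.39 Å long (1.29).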